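The step is drawn as `C/[C:8](O)=[C:4](\C)C[NH:6][CH:9]=O>>C[C@:8](O)([CH:9]=O)[C@:4]1(C)C[NH:6]1`. The class of this step gathers steps that start from one molecule, drawn from two public data sets and recomputed alike, in each of which, as here, a carbon-carbon bond forms, a carbon-nitrogen bond forms, a carbon-nitrogen bond breaks and a carbon-carbon double bond becomes a single bond. The class takes in which changing bonds share an atom and leaves out all else in a structure; in size the members go up to 10 non-hydrogen atoms. The reactant is an open-chain enol that also carries a secondary formamide. C8 and C4 are the two carbons of its tetrasubstituted double bond, drawn with the two methyl groups cis. C8 bears one of these methyl groups and the enol hydroxyl group. C4 bears the other methyl group and a methylene group, and that methylene group links C4 to N6. N6 is the formamide nitrogen, with one hydrogen and the formyl carbon C9 as its other substituents. C9 carries a hydrogen and a carbonyl oxygen. In this step the N6-C9 bond breaks. The C8-C9 bond forms, so the formyl group passes from the nitrogen to the enol carbon that bears the hydroxyl group. The N6-C4 bond also forms, and C8-C4 drops to a single bond. At the saddle point the reacting atoms form a ring of four atoms. The product is an aziridine, whose new three-membered ring consists of C4, the methylene carbon and N6. C8 is now a saturated carbon with methyl, hydroxyl and formyl groups, attached to the ring at C4, and the drawing defines the configuration at both C8 and C4. The geometries come from B3LYP-D3(BJ)/def2-SVP; the barriers, electronic energies in the gas phase, count from the minimum at the reactant end of the path. The barrier of this step: 67.2 kcal/mol at M06-2X/def2-TZVP; 64.9 kcal/mol at ωB97M-V/def2-TZVP; the move, -2.3 kcal/mol. The class's own record, 182 steps computed alike: a median move of -1.1 kcal/mol, eight of ten from -2.2 kcal/mol to -0.2 kcal/mol: this step lies under the lower end of that span. For a next step computed alike expect the barrier at ωB97M-V/def2-TZVP within 1.1 kcal/mol of its barrier at M06-2X/def2-TZVP plus the class's median: of the steps counted, eight of ten or more bear that out. This step itself: 67.2 kcal/mol at M06-2X/def2-TZVP against 64.9 kcal/mol at ωB97M-V/def2-TZVP, 2.3 kcal/mol apart; with the median added 66.1 kcal/mol, 1.2 kcal/mol apart: outside the allowance. This step is itself among the 182 steps counted.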